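Question: which bonds change when `COc1cccc(N=[N+]=[N-])c1` meets `C#CC`, and what barrier does the calculation give for that step? Drawn with its labels, the reaction is `COc1cccc([N:2]=[N+:9]=[N-:6])c1.C[C:8]#[CH:7]>>COc1cccc(-[n:2]2[n:9][n:6][c:8](C)[cH:7]2)c1`. The step drawn here, read from left to right, is a 1,3-dipolar cycloaddition of an azide to an alkyne. On the azide, N2 is bonded to a carbon of a benzene ring, N9 stands in the middle of the chain with a formal positive charge, and N6 is the terminal atom with a formal negative charge. A methoxy group sits on the benzene ring, meta to the carbon that bears N2. On the alkyne, C7 carries a hydrogen and C8 carries a methyl group, and a triple bond joins the two. Two bonds form: N2-C7 joins the nitrogen that bears the benzene ring to the hydrogen-bearing alkyne carbon, and N6-C8 joins the terminal nitrogen to the methyl-bearing alkyne carbon. The three nitrogens and the two alkyne carbons then make up a five-membered triazole ring. The product as drawn carries no formal charge on N9 or N6. A barrier is counted from the separated molecules; the structures are the gas-phase ones throughout, and a solvent model is laid on them in single-point calculations; barriers are told in electronic energy, at B3LYP-D3(BJ)/def2-SVP. From a conductor-like polarizable continuum model of acetonitrile to the SMD (solvation model based on density) continuum model of acetonitrile this step's barrier goes from 17.1 kcal/mol to 16.1 kcal/mol: the change of model shifts the barrier by -1.0 kcal/mol. In the class as counted, 465 steps, a median shift of -1.1 kcal/mol is found, and a span of -1.3 kcal/mol to -0.8 kcal/mol for eight of ten; this step, itself counted, lies within that span. With a further step of the class in view, to get the barrier in the SMD model of acetonitrile, take 1.1 kcal/mol off the one in the conductor-like model of acetonitrile, plus or minus 0.3 kcal/mol (so far does the span reach from its median); the margin is as wide as the shift scatters in the class and says nothing of a model's accuracy. On the present step 17.1 kcal/mol less 1.1 kcal/mol comes out at 16.0 kcal/mol; the barrier computed in the SMD model of acetonitrile is 16.1 kcal/mol, and that leaves 0.1 kcal/mol, inside the margin; the barrier in the conductor-like model of acetonitrile, left as it is, lies 1.0 kcal/mol from the value computed in the SMD model of acetonitrile.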